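`COC[C@H:9](C)[C:1](=O)[N:5]=[N+:2]=[N-:6]>>COC[C@H:9](C)[N:5]=[C:1]=O.[N:2]#[N:6]`

`C[C@H:9](C1CCCC1)[C:1](=O)[N:5]=[N+:2]=[N-:6]>>C[C@H:9](C1CCCC1)[N:5]=[C:1]=O.[N:2]#[N:6]`

As drawn, from left to right, either reaction is a Curtius rearrangement.

The methoxymethyl member and the cyclopentyl member share the same working end. Each starting molecule is an acyl azide: the carbonyl carbon C1 bears its oxygen, the carbon C9 and the azide chain of N5, N2 and N6. In both molecules C9 is a stereocentre that carries a hydrogen and a methyl group. The bond changes are the same in the two reactions: C9-N5 forms, C9-C1 breaks and N5-N2 breaks, while C1-N5 rises to a double bond and N2-N6 to a triple bond. Each reaction gives two products. One is an isocyanate, in which C9 sits on N5 and C1 keeps its oxygen. The other is dinitrogen, made up of N2 and N6. One group separates the two members. In the methoxymethyl member it is a methylene carbon joined to an oxygen, which in turn bears a methyl group. The cyclopentyl member has a saturated ring of five carbons, attached through one of them. This group stands directly on C9, the atom at which C9-N5 forms and C9-C1 breaks, and it stays on C9 in the isocyanate.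

Electronic energy and the gas phase apply to every barrier here; the zero of both barriers is the reactant at its lowest located minimum; the geometries come from B3LYP-D3(BJ)/def2-SVP for both levels; gaps of 1.0 kcal/mol or less are left uncalled.

The barriers at B3LYP-D3(BJ)/def2-SVP are 35.7 kcal/mol for the methoxymethyl member and 33.6 kcal/mol for the cyclopentyl member; the cyclopentyl member's is the lower by 2.1 kcal/mol.

At B3LYP-D3(BJ)/def2-TZVP the barrier is 30.1 kcal/mol for the methoxymethyl member and 28.3 kcal/mol for the cyclopentyl member; the gap is 1.8 kcal/mol, and the lower barrier is the cyclopentyl member's.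

From B3LYP-D3(BJ)/def2-SVP to B3LYP-D3(BJ)/def2-TZVP the methoxymethyl member's barrier moves by -5.6 kcal/mol and the cyclopentyl member's by -5.3 kcal/mol; the gap between the two, counted as the cyclopentyl member's barrier less the methoxymethyl member's, changes from -2.1 kcal/mol to -1.8 kcal/mol, by 0.3 kcal/mol.

Across 297 counted pairs of 203 reactions in this class, by size, the median move is 5.7 kcal/mol for a barrier and 0.2 kcal/mol for a gap, and eight gaps of ten move by 0.6 kcal/mol or less; of the 146 pairs whose gap is called at B3LYP-D3(BJ)/def2-SVP, the order at B3LYP-D3(BJ)/def2-TZVP is the same in 129, the reverse in none and too close to call in 17; this pair is among those counted.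

With a further pair of the class in view, what the gap is at B3LYP-D3(BJ)/def2-SVP serves as the estimate at B3LYP-D3(BJ)/def2-TZVP, and eight of ten stay within 0.6 kcal/mol of that; against a gap's 0.2 kcal/mol, a barrier's own median move is 5.7 kcal/mol: twice as much or more; these numbers leave aside how near either level comes to the truth.

Worked on this pair: a move of 0.3 kcal/mol, within the allowance of 0.6 kcal/mol; the pair's order holds: the cyclopentyl member has the lower barrier at B3LYP-D3(BJ)/def2-SVP and at B3LYP-D3(BJ)/def2-TZVP.

How often such an estimate holds was counted on some computed cases of the class; for further cases it may hold less often.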